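`CC(C)(F)[C:5]#[CH:4].C[BH:9]C>>CC(C)(F)/[CH:5]=[CH:4]/[B:9](C)C`

`CCOC(C)(C)[C:5]#[CH:4].C[BH:9]C>>CCOC(C)(C)/[CH:5]=[CH:4]/[B:9](C)C`

One class holds both reactions shown: taken from left to right as drawn, either one is a hydroboration of an alkyne by a free monomeric borane, boron and hydrogen adding to one side over four centres.

The fluoro member and the ethoxy member have the same borane on the left-hand side: two methyl groups and the hydrogen H9 are bonded to B9. Beside it stands a terminal alkyne, whose C4 carries a hydrogen and whose C5 is bonded to a carbon bearing two methyl groups. Each right-hand side has one molecule, an alkene that unites both partners of the left-hand side. The right-hand side has two bonds that the left-hand side lacks: C4-B9 joins boron to the terminal carbon, and C5-H9 joins the former borane hydrogen to the inner alkyne carbon. The B9-H9 bond is gone. C4-C5 is a triple bond on the left-hand side and a double bond on the right-hand side. The one group that is changed is the remaining substituent on the carbon next to C5: a fluorine atom in the fluoro member, an ethoxy group in the ethoxy member. On each side this carbon stands between the group and C5, so the group sits on no atom whose bonds change and next to none.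

A reaction energy is, for both members, the difference between the separate, relaxed molecules of the two sides, left-hand side subtracted from right-hand side; reactants and products keep their gas-phase structures, and the solvent model is applied to these in a single-point calculation; what is compared throughout is the electronic reaction energy at B3LYP-D3(BJ)/def2-SVP; lower means more negative or less positive, and a lower member is named only where the two differ by more than 1.0 kcal/mol.

In the gas phase the fluoro member shows a reaction energy of -57.5 kcal/mol, the ethoxy member one of -55.3 kcal/mol; the two differ by 2.2 kcal/mol, with the fluoro member the lower.

In a conductor-like polarizable continuum model of toluene, -56.5 kcal/mol is computed as the reaction energy of the fluoro member, -54.3 kcal/mol as that of the ethoxy member; the two differ by 2.2 kcal/mol, with the fluoro member the lower.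

Run the ethoxy member's reaction forwards and the fluoro member's backwards, on paper: the energy of that exchange is the ethoxy member's reaction energy less the fluoro member's.

The step from the gas phase to the conductor-like model of toluene changes the reaction energy of the fluoro member by +1.0 kcal/mol and that of the ethoxy member by +1.0 kcal/mol; the difference is +2.2 kcal/mol both times: unchanged to the tenth.

From 50 reactions of this class 75 pairs were formed and counted: a pair's difference changes by a median of 0.2 kcal/mol, against 1.1 kcal/mol for a reaction energy alone, both as sizes; in eight pairs out of ten the change is 0.2 kcal/mol or less; 50 pairs can be ranked in the gas phase, and in the conductor-like model of toluene the ranking is unchanged in 49, reversed in none and lost, as too close, in 1; this pair was itself counted.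

In the case of one more pair from this class, the difference in the conductor-like model of toluene can be put equal to the one in the gas phase, a rule that is off by 0.2 kcal/mol or less eight times out of ten; in 49 of the 50 ranked pairs the lower member stays the same; one reaction energy alone shifts by 1.1 kcal/mol in the median, at least double the 0.2 kcal/mol of a difference; the 0.2 kcal/mol reflects how the differences scatter, not how accurate the continuum model is.

The rule holds exactly here: the difference is the same to the tenth at both settings; the fluoro member stays the lower member, in the gas phase and in the conductor-like model of toluene.

How often such an estimate holds was counted on some computed cases of the class; for further cases it may hold less often.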